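Question: how does the four-membered ring close when `O=C=CBr` meets `C1=COCC1`, and what does the climb cost?

Start with what the drawn structures show. In the ketene `O=[C:7]=[CH:5]Br`, C7 is the middle carbon, doubly bonded both to the carbonyl oxygen and to C5. C5 is the end carbon and bears the bromine and one hydrogen. In the second partner `C1C[CH:8]=[CH:2]O1`, a five-membered ring holds one oxygen and one double bond. C2 is the alkene carbon bonded to the ring oxygen, and C8 is the alkene carbon bonded to a ring methylene group. In the product `O=[C:7]1[C@H:5](Br)[C@H:8]2CCO[C@@H:2]12` the bond C5-C8 forms and the bond C7-C2 forms, which gives a cyclobutanone fused to the oxygen ring. C5-C7 drops to a single bond, and C2-C8 drops to a single bond.

From the structures alone, the forecaster reasoned that the middle carbon of a ketene is its electrophilic site and should engage the alkene first. It reasoned that the bond from the bromine-bearing carbon would therefore trail. The forecaster thought that the ring oxygen pushes electron density toward C8, so that joining C7 to C2 would go against the natural polarity. The forecaster argued that positive charge would then build on C8, away from the oxygen's help, and it expected this mismatch to raise the barrier above that of a well-paired addition of this type. The forecaster pictured the second bond closing in one continuous run past the summit, and it expected no intermediate. The forecaster judged that one bond well made and one still long at the summit should place the transition state centrally.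

Now along the path. Two conventions come before the numbers: barriers are counted from the complex of the two partners; unless something else is named they are given in electronic energy, in the gas phase, at B3LYP-D3(BJ)/def2-SVP, and bond orders are Wiberg bond orders in the IAO basis.

The point to inspect is the summit, with attention to the two carbon-carbon contacts of the new ring: 40% into the stretch of the path in which the bonds change, the electronic energy at B3LYP-D3(BJ)/def2-SVP in the gas phase stands at 25.2 kcal/mol above the complex of the two partners; C5-C8 is 2.55 Å long (bond order 0.28), C7-C2 is 1.74 Å long (0.60). On the sequence of the two closures, the blind forecast that C7-C2 would change before C5-C8 along the path holds: along the path C7-C2 changes before C5-C8. The forecast that the transition state would be central holds: judged by how far the bond changes have come, the transition state is central.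

The height of the summit is a barrier in electronic energy above the complex of the two partners at B3LYP-D3(BJ)/def2-SVP in the gas phase that comes to 25.2 kcal/mol. A single-point energy on the same geometry yields a barrier in electronic energy above the complex of the two partners at ωB97M-V/def2-TZVP//B3LYP-D3(BJ)/def2-SVP in the gas phase that comes to 28.8 kcal/mol. As for the height, the blind forecast of 22.0 kcal/mol for the barrier in electronic energy above the complex of the two partners at B3LYP-D3(BJ)/def2-SVP in the gas phase came out 3.2 kcal/mol too low.

What remains is the product end of the stretch, where the same two contacts are the thing to read: 98% into the stretch of the path in which the bonds change, the electronic energy at B3LYP-D3(BJ)/def2-SVP in the gas phase stands at 3.3 kcal/mol above the complex of the two partners; C5-C8 is 1.77 Å long (bond order 0.87), C7-C2 is 1.53 Å long (0.90). Concerning the shape of the whole profile, the blind forecast that the path would run in one stage holds: the path runs in one stage.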